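`CC(=O)[N-:6]/[N+:5](C)=[N:4]/C.C[C:7]#[C:9]Br>>CC(=O)[N:6]1[N:5](C)[N:4](C)[C:9](Br)=[C:7]1C`

`CC[N-:6]/[N+:5](C)=[N:4]/C.C[C:7]#[C:9]Br>>CC[N:6]1[N:5](C)[N:4](C)[C:9](Br)=[C:7]1C`

The two reactions shown share their class: either one, taken from left to right as drawn, is a 1,3-dipolar cycloaddition of an azimine to an alkyne.

The single change between the two structures is the group on N6: an acetyl group in the acetyl member, an ethyl group in the ethyl member. The left-hand side of each reaction holds two separate molecules. One is the azimine, an open chain of N4, N5 and N6 with a double bond N4-N5, a single bond N5-N6, a formal positive charge on N5 and a formal negative charge on N6. The other is the alkyne, in which a triple bond joins C7, which bears a methyl group, to C9, which bears bromine. The right-hand side of each holds one neutral molecule with a ring of five atoms: N4, N5, N6, C7 and C9. Two bonds form, in both members alike: N4-C9 and N6-C7. No link between two atoms is gone from the drawing, yet N4-N5 drops to a single bond, C9-C7 drops to a double bond, and the formal charges on N5 and N6 are gone. The changed group sits on N6 on both sides: on the left-hand side at the negatively charged end of the chain, on the right-hand side on a ring atom. N6 is itself one of the atoms whose bonds change.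

Which member has the lower, that is the more negative, reaction energy is said only for differences above 1.0 kcal/mol; structures are not part of the comparison: reactants and products are those optimised at B3LYP-D3(BJ)/def2-SVP for both levels; both reaction energies are defined alike: the difference between the separate, relaxed molecules of the two sides, with the left-hand side subtracted; what is compared throughout is the electronic reaction energy in the gas phase.

The acetyl member's reaction energy at B3LYP/def2-SVP amounts to -60.6 kcal/mol, the ethyl member's to -49.0 kcal/mol; the two differ by 11.6 kcal/mol, with the acetyl member the lower.

The acetyl member has a reaction energy of -70.6 kcal/mol at B3LYP-D3(BJ)/def2-SVP, the ethyl member one of -58.9 kcal/mol; the acetyl member's reaction energy is the lower of the two, by 11.7 kcal/mol.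

The difference, the ethyl member's reaction energy less the acetyl member's, is itself a reaction energy: that of a formal exchange, the ethyl member's reaction run forwards and the acetyl member's run backwards.

The step from B3LYP/def2-SVP to B3LYP-D3(BJ)/def2-SVP changes the reaction energy of the acetyl member by -10.0 kcal/mol and that of the ethyl member by -9.9 kcal/mol; with its sign, the difference is +11.6 kcal/mol before and +11.7 kcal/mol after the change, 0.1 kcal/mol apart.

From 377 reactions of this class 570 pairs were formed and counted: a reaction energy shifts by 8.0 kcal/mol in the median, a difference by 0.4 kcal/mol (sizes only); eight in ten differences change by 0.9 kcal/mol at most; ranking is possible at B3LYP/def2-SVP for 460 pairs: at B3LYP-D3(BJ)/def2-SVP the ranking comes out the same in 424, opposite in none, too close to call in 36; this pair is part of that count.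

If a further pair from the class is to be judged, the difference at B3LYP/def2-SVP serves as the estimate at B3LYP-D3(BJ)/def2-SVP, to within 0.9 kcal/mol eight times out of ten; of the 460 ranked pairs the ranking survives in 424; one reaction energy alone shifts by 8.0 kcal/mol in the median, at least double the 0.4 kcal/mol of a difference; what is measured is the change of level, not the error of either level.

The rule, applied to this pair, misses by 0.1 kcal/mol, within the 0.9 kcal/mol allowed; and the acetyl member keeps the lower reaction energy from B3LYP/def2-SVP to B3LYP-D3(BJ)/def2-SVP.

How often such an estimate holds was counted on some computed cases of the class; for further cases it may hold less often.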